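In `C[C:5]1=[CH:8][CH:3]=[CH:9]CC1.COC(=O)[C:1]#[C:4]C>>COC(=O)[C:1]1=[C:4](C)[C@H:9]2CC[C@:5]1(C)[CH:8]=[CH:3]2`, a methyl group sits on C5, one end of the diene, and a hydrogen on C9, its other end; on the alkyne, C1 carries the methyl ester group and C4 a methyl group. As drawn, from left to right, this step is a Diels-Alder reaction with an alkyne as the dienophile. Turning an acyl group about its bond to the alkyne carbon can give more than one saddle point, and only one of them is given here, so its barrier is not shown to be the lowest; in a check of twelve reactions of ester and ketone alkynes (b3lyp-d3bj with def2-svp, three starts each, one group turned) two or three were found, the next about as high as the lowest on ten.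

The diene is methylcyclohexadiene, a six-membered ring in which the double bonds C5-C8 and C3-C9 are joined through the single bond C8-C3, and two methylene groups link C9 back to C5. The alkyne is methyl butynoate, with the ester carbonyl carbon bonded directly to C1. Two bonds form, C5-C1 and C9-C4. C5-C8 drops to a single bond, as does C3-C9, while C8-C3 rises to a double bond and the triple bond C1-C4 becomes a double bond. At the saddle point the reacting atoms C5, C8, C3, C9, C4 and C1 form a ring of six atoms. The product is new as a bicyclic skeleton: C5 and C9 are its bridgeheads, linked by three two-carbon bridges. C5 now bears four carbon neighbours, its methyl group among them, and C9 bears three carbon neighbours and its hydrogen.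

Harmonic frequencies, geometries and energies all come from B3LYP-D3(BJ)/def2-SVP; ideal gases, 1 atm each, 298.15 K; both barriers are heights above the separated molecules; throughout this class two molecules meet at the saddle point. Zero-point energy, thermal enthalpy and entropy all change on the way up; the first two changes, and minus the temperature times the third, make the electronic barrier a free energy of activation. In free energy the barrier of this step reads 28.8 kcal/mol, in electronic energy 12.7 kcal/mol: they differ by the correction, +16.1 kcal/mol. The entropy term alone comes to +15.3 kcal/mol: at the saddle point two molecules move as one unit, and free motion has turned into vibration. Over 377 counted steps of the class: a median correction of +13.5 kcal/mol, +11.9 kcal/mol to +15.3 kcal/mol for four in five; this step's correction lies over that range. Add 13.5 kcal/mol to a further step's electronic barrier to estimate its barrier in free energy; of the class's counted steps at least four in five lay within the margin, 1.8 kcal/mol. Tried on this step: 12.7 kcal/mol and 13.5 kcal/mol add up to 26.2 kcal/mol; the calculation gives 28.8 kcal/mol: 2.6 kcal/mol off, outside the margin. This step's electronic barrier is better taken from ωB97M-V/def2-TZVP, which on the same geometries gives 20.0 kcal/mol.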